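The opening thought on seeing the structures concerns the atoms that change partners: `C[S@:8](=[O:1])[C:4]1(CC#N)CCCC[CH2:7]1>>C[S:8][OH:1].N#CC[C:4]1=[CH:7]CCCC1`.

The step drawn here, read from left to right, is a sulfoxide syn elimination.

The reactant holds a six-membered carbon ring. C4 carries S8 and a cyanomethyl group, and its ring neighbour C7 carries H7. S8 bears O1 and a methyl group. H7-O1 forms, H7-C7 and C4-S8 break, S8-O1 drops to a single bond, and C7-C4 rises to a double bond. S8 leaves with O1 and H7 as one small product, and the ring keeps the cyanomethyl group.

The forecaster reasoned that O1 would reach across to H7 in one concerted motion, with C4-S8 letting go. It argued that bond reorganization and access to the cyclic arrangement should govern the barrier. It judged C4-S8 to be relatively weak at so substituted a carbon. It expected the new double bond inside the ring to be a stable one, and it reasoned that this should keep the transition state from being pushed late. The forecaster assumed that the cyano group would be nearly neutral at its remove from C4. It assumed that S8 and H7 could reach their syn arrangement with no severe ring distortion. The forecaster concluded that the barrier should lie somewhat below that of a simple alkyl sulfoxide. The forecaster expected H7 to sit roughly midway between C7 and O1. It concluded that this balanced placement would make the transition state central.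

Now to the calculation. What follows is free energy (low modes after Grimme, 1 atm) at ωB97M-V/def2-TZVP on geometries from B3LYP-D3(BJ)/def2-SVP in the gas phase, with each barrier counted from the minimum at the reactant end of the path, wherever nothing else is named.

How high is the climb? Level after level on the same structures (the saddle point and the minima on both sides, from B3LYP-D3(BJ)/def2-SVP), the barrier in free energy (low modes after Grimme, 1 atm) above the minimum at the reactant end of the path in the gas phase reads 17.8 kcal/mol at B3LYP-D3(BJ)/def2-SVP, 19.6 kcal/mol at B3LYP/6-31G(d), 23.9 kcal/mol at B3LYP-D3(BJ)/def2-TZVP, 25.5 kcal/mol at M06-2X/6-31G(d) and 29.9 kcal/mol at ωB97M-V/def2-TZVP.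

The blind forecast of 27.0 kcal/mol for the barrier in free energy (low modes after Grimme, 1 atm) above the minimum at the reactant end of the path at ωB97M-V/def2-TZVP//B3LYP-D3(BJ)/def2-SVP in the gas phase turned out 2.9 kcal/mol too low.

Where does the hydrogen stand in transit? The carbon side begins with an H7-C7 distance of 1.10 Å at the reactant end of the path. The optimised saddle point has an H7-C7 distance of 1.30 Å at the transition state.

The forecast of 1.38 Å for H7-C7 turned out 0.08 Å too long, which counts as a hit.

The oxygen side of the same structure shows an H7-O1 distance of 1.31 Å.

The forecast of 1.30 Å for H7-O1 turned out 0.01 Å too short, which counts as a hit.

Next comes an H7-O1 distance of 0.98 Å at the product end of the path. What of the bond to sulfur? Its two points on the path are a C4-S8 distance of 1.91 Å at the reactant end of the path and a C4-S8 distance of 2.49 Å at the transition state. The dihedral across the reacting atoms comes to an angle H7-C7-C4-S8 of 11° at the transition state.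

The charges are IAO charges and the bond orders are of Wiberg's kind, in the IAO basis, at B3LYP-D3(BJ)/def2-SVP.

The sulfur-oxygen pair starts with 1.00 e on S8 at the reactant end of the path and -0.88 e on O1. Those two atoms then carry 0.59 e on S8 at the transition state and -0.70 e on O1. The migrating hydrogen goes with 0.14 e on H7 at the reactant end of the path and 0.23 e on H7 at the transition state.

And how much of each bond survives? The calculation assigns H7-O1 with a bond order of 0.39, H7-C7 with a bond order of 0.50 and C4-S8 with a bond order of 0.36. Beside them stands C7-C4 with a bond order of 1.32. The bond order of C4-S8 at the transition state, 0.36, is smaller than that of H7-C7, 0.50.

Progress along the path can be read bond by bond. H7-O1 has covered 46% of the way to its product bond order at the transition state, and H7-C7 has covered 48% of the way to its product bond order. C4-S8 has covered 55% of the way to its product bond order. At the transition state, H7-C7 and H7-O1 are about equally far along. The three forming and breaking bonds have made 50% of their change in bond order on average at the transition state. The structure has a synchronicity of 0.95 at the transition state. Along the path the bonds change in one stage.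

As to the look of the saddle point, the blind forecast that the transition state would be central holds: this is a central transition state.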